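The reaction `c1cc([C:9]2=[CH:4][CH:6]=[CH:3][CH2:8][S:5]2)co1>>c1cc([C:9](=[S:5])/[CH:4]=[CH:6]\[CH:3]=[CH2:8])co1` calls for one bond to be broken, S5-C8, and the other bonds that change join atoms already bonded to each other. As drawn, from left to right, this step is a six-electron ring opening of a 2H-thiopyran, in which the bond from sulfur to the saturated ring carbon breaks, to an open-chain thiocarbonyl compound with a cis middle double bond. The reactant `[CH:6]1=[CH:3][CH2:8][S:5][C:9](c2ccoc2)=[CH:4]1` has a six-membered ring that runs S5, C9, C4, C6, C3, C8. C8 is the methylene carbon, bearing two hydrogens and bonded to S5 and C3. C9, the other ring carbon bonded to sulfur, carries a furan ring, attached through the furan carbon next but one to the ring oxygen. C4, C6 and C3 each bear one hydrogen. The ring's two double bonds are drawn at C4-C9 and C3-C6. In the product `[CH2:8]=[CH:3]/[CH:6]=[CH:4]\[C:9](=[S:5])c1ccoc1`, S5-C9 rises to a double bond, and S5 is now a thiocarbonyl sulfur bonded to C9 alone. C8-C3 rises to a double bond, which leaves C8 as a methylene end of the chain. C6-C4 rises to a double bond, drawn cis, while C4-C9 and C3-C6 drop to single bonds. Both barriers are electronic energies in the gas phase, counted from the reactant at its lowest located minimum, on geometries from B3LYP-D3(BJ)/def2-SVP. Between B3LYP/def2-SVP and B3LYP-D3(BJ)/def2-SVP this step's barrier moves by -0.1 kcal/mol: from 25.8 kcal/mol to 25.7 kcal/mol. The median move among 290 steps of its class computed alike is +0.1 kcal/mol; between -0.1 kcal/mol and +0.5 kcal/mol fall eight of ten moves: this step lies at the lower edge of that span. A small median move, +0.1 kcal/mol: the allowance is what to mind; take what B3LYP/def2-SVP gives for the barrier of a next step computed alike, add the class's median, and the result estimates the B3LYP-D3(BJ)/def2-SVP barrier within an allowance of 0.4 kcal/mol: for eight of ten or more of the counted steps the allowance was enough. With nothing added this step's barriers at B3LYP/def2-SVP and at B3LYP-D3(BJ)/def2-SVP lie 0.1 kcal/mol apart; the sum with the median, 25.9 kcal/mol, is 0.2 kcal/mol off, within the allowance; on this step the median added makes the miss larger, not smaller. The 290 steps counted include this step. This step's barrier is better taken from ωB97M-V/def2-TZVP, which on the same geometries gives 33.0 kcal/mol.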